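In `CC[N+:7](=[CH2:2])[O-:9].Clc1cccc([C:6]#[CH:4])c1>>CC[N:7]1[CH2:2][CH:4]=[C:6](c2cccc(Cl)c2)[O:9]1`, the left-hand molecule carries an ethyl group on N7. N7 bears the formal positive charge, is doubly bonded to the methylene carbon C2 and is singly bonded to O9, which bears the formal negative charge. The second molecule is a terminal alkyne: C4 holds one hydrogen, and C6 carries a benzene ring with a chlorine atom meta to C6. As drawn, from left to right, this step is a 1,3-dipolar cycloaddition of a nitrone to an alkyne. Reading the two sides of the arrow, C2-C4 forms and O9-C6 forms, so the methylene end of one molecule bonds to the hydrogen-bearing alkyne carbon, and the oxygen bonds to the aryl-bearing alkyne carbon. C2-N7 drops to a single bond. The product is a five-membered ring of N7, C2, C4, C6 and O9, with a double bond between C4 and C6 and the aryl group on C6; the ethyl group stays on N7, and neither formal charge remains. At the saddle point, the reacting atoms form a ring of five atoms.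

The saddle point and the minima on both sides were optimised at B3LYP-D3(BJ)/def2-SVP, and each other level below is a single point on those structures. What does a change of level do to the barrier of this one saddle point, and how high is the barrier at each level? What becomes of the reaction energy? The level is B3LYP-D3(BJ)/def2-SVP in the gas phase, the energies are given in electronic energy and a barrier is counted from the separated molecules, unless something else is named.

The basis set alone differs in the first comparison: from B3LYP-D3(BJ)/def2-SVP to B3LYP-D3(BJ)/6-31G(d)//B3LYP-D3(BJ)/def2-SVP the barrier, counted from the separated molecules, falls by 1.1 kcal/mol; both barriers are in electronic energy in the gas phase. Functional and basis set both differ in the next one: from B3LYP-D3(BJ)/def2-SVP to PBE0-D3(BJ)/def2-TZVP//B3LYP-D3(BJ)/def2-SVP the barrier, counted from the separated molecules, rises by 2.5 kcal/mol; both barriers are in electronic energy in the gas phase. A third functional with its own basis set makes the last comparison: from B3LYP-D3(BJ)/def2-SVP to ωB97X-D/6-311+G(d,p)//B3LYP-D3(BJ)/def2-SVP the barrier, counted from the separated molecules, rises by 5.7 kcal/mol; both barriers are in electronic energy in the gas phase.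

The barriers themselves stand in the same order of levels. The series opens with a barrier of 6.5 kcal/mol in electronic energy above the separated molecules at B3LYP-D3(BJ)/def2-SVP in the gas phase. Next comes a barrier of 5.4 kcal/mol in electronic energy above the separated molecules at B3LYP-D3(BJ)/6-31G(d)//B3LYP-D3(BJ)/def2-SVP in the gas phase. Then comes a barrier of 9.0 kcal/mol in electronic energy above the separated molecules at PBE0-D3(BJ)/def2-TZVP//B3LYP-D3(BJ)/def2-SVP in the gas phase. The series closes with a barrier of 12.2 kcal/mol in electronic energy above the separated molecules at ωB97X-D/6-311+G(d,p)//B3LYP-D3(BJ)/def2-SVP in the gas phase.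

Now the reaction energies, level by level. The calculation opens this series with a -50.9 kcal/mol reaction energy in electronic energy between the separate, relaxed molecules of the two sides at B3LYP-D3(BJ)/def2-SVP in the gas phase. Next comes a -52.9 kcal/mol reaction energy in electronic energy between the separate, relaxed molecules of the two sides at B3LYP-D3(BJ)/6-31G(d)//B3LYP-D3(BJ)/def2-SVP in the gas phase. Then comes a -52.4 kcal/mol reaction energy in electronic energy between the separate, relaxed molecules of the two sides at PBE0-D3(BJ)/def2-TZVP//B3LYP-D3(BJ)/def2-SVP in the gas phase. The series closes with a -49.4 kcal/mol reaction energy in electronic energy between the separate, relaxed molecules of the two sides at ωB97X-D/6-311+G(d,p)//B3LYP-D3(BJ)/def2-SVP in the gas phase.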